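Let us put one change on the board: the group on the methylene carbon of the side chain is trifluoromethoxy in one molecule and cyano in the other. Everything else stays as drawn. Each molecule has a three-membered ring of one carbon and two nitrogens, with a double bond between the nitrogens and a fluorine on the ring carbon. We write the trifluoromethoxy member as `FC(F)(F)OC[C@:7]1([F:5])[N:4]=[N:2]1>>FC(F)(F)OC[C:7][F:5].[N:4]#[N:2]` and the cyano member as `N#CC[C@:7]1([F:5])[N:4]=[N:2]1>>N#CC[C:7][F:5].[N:4]#[N:2]`. Both reactions read the same way. C7-N4 breaks, C7-N2 breaks, dinitrogen leaves, and C7 remains bonded to F5 and the methylene carbon.

Where does the change sit? The group stands on neither C7 nor N2 nor N4; it hangs one atom away from C7, on its neighbour. We have three questions to put. How high is the barrier in each member? At the transition state, how long is each of the two ring bonds that break, and does the answer stay the same from one group to the other? And where does each step end?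

The setting, unless another is named: electronic energy, ωB97M-V/def2-TZVP//B3LYP-D3(BJ)/def2-SVP, the gas phase, with a barrier measured from the reactant at its lowest located minimum. In the calculation, from the cyano member to the trifluoromethoxy member the barrier in electronic energy above the reactant at its lowest located minimum at ωB97M-V/def2-TZVP//B3LYP-D3(BJ)/def2-SVP in the gas phase goes down by 3.1 kcal/mol, from 36.7 kcal/mol to 33.6 kcal/mol. A second pair of barriers belongs beside it: the barrier in electronic energy above the reactant at its lowest located minimum at B3LYP-D3(BJ)/def2-SVP in the gas phase for the trifluoromethoxy member, 33.8 kcal/mol, is lower than that for the cyano member, 36.3 kcal/mol.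

Now we turn to the saddle points, and the bonds are what we look at. The bond orders are of Wiberg's kind, in the IAO basis, at B3LYP-D3(BJ)/def2-SVP. The group hangs on the neighbour of C7, and C7 carries both breaking bonds. Let us take C7-N4 across the two members: C7-N4 at the transition state of the cyano member, 1.70 Å, is shorter than that bond at the transition state of the trifluoromethoxy member, 2.01 Å. Then C7-N2 on the same two saddle points: C7-N2 at the transition state of the cyano member, 1.99 Å, is longer than that bond at the transition state of the trifluoromethoxy member, 1.72 Å. Within the cyano member, C7-N4 at the transition state of the cyano member, 1.70 Å, is shorter than C7-N2, 1.99 Å. Within the trifluoromethoxy member, C7-N2 at the transition state of the trifluoromethoxy member, 1.72 Å, is shorter than C7-N4, 2.01 Å.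

Where on the path do these saddle points stand? The transition state is early in both members. And how do the two breaking bonds share the work? The two members are about the same in the mean share of their change in bond order that the two breaking bonds have made and the synchronicity, all at the transition state. Now the end of the step, with dinitrogen gone: the reaction energy in electronic energy between the separate, relaxed molecules of the two sides at ωB97M-V/def2-TZVP//B3LYP-D3(BJ)/def2-SVP in the gas phase for the cyano member, 5.9 kcal/mol, and that for the trifluoromethoxy member, 5.8 kcal/mol, are about the same.

Does the barrier go along with the C7-N4 distance at the transition state?

In this pair the lower barrier in electronic energy above the reactant at its lowest located minimum at ωB97M-V/def2-TZVP//B3LYP-D3(BJ)/def2-SVP in the gas phase goes with the longer C7-N4 distance at the transition state.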